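How does this ester come apart into an acid and an alkene, and how high is the barrier to that step?

The ring of six reacting atoms at the saddle point is the place to begin, and you can trace its members in the reaction as drawn: `C[C:5](=[O:2])[O:7][CH2:6][CH2:4]C(F)(F)F>>C[C:5]([OH:2])=[O:7].FC(F)(F)[CH:4]=[CH2:6]`. The six atoms are H4, C4, C6, O7, C5 and O2. In the ester as drawn, they form an open chain. H4 is bonded to C4, the carbon that carries the trifluoromethyl group. C4 is bonded to the methylene carbon C6, and C6 is bonded to O7, the ester oxygen. O7 is bonded to C5, the carbonyl carbon, which also bears a methyl group, and C5 carries the carbonyl oxygen O2 at the far end of the chain.

Now read off the changes along that chain. H4-O2 forms, and this new bond links the two ends. H4-C4 breaks, and the hydrogen passes from carbon to oxygen. C6-O7 breaks, and this is the bond that holds the two product fragments in one molecule. C4-C6 rises to a double bond, which gives the alkene with its trifluoromethyl group on C4. O7-C5 rises to a double bond, and C5-O2 drops to a single bond. The two oxygens thereby trade roles: O2 ends as the hydroxyl oxygen of the acid, and O7 ends as its carbonyl oxygen. All six changes belong to this one step.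

How high, then, is the barrier to these six changes?

Each number in a solvent rests on single points at the gas-phase geometries, in electronic energy at B3LYP-D3(BJ)/def2-SVP, and is set against the gas phase; the barrier is counted from the minimum at the reactant end of the path; up to 0.5 kcal/mol counts as about the same. For this step the calculation finds a barrier of 46.7 kcal/mol in the gas phase. The conductor-like model raises the barrier by 0.2 kcal/mol in acetonitrile and raises it by 0.1 kcal/mol in toluene: both count as about the same as in the gas phase. SMD raises the barrier by 0.2 kcal/mol in acetonitrile and raises it by 0.1 kcal/mol in toluene: both count as about the same as in the gas phase. Which of the two continuum models is used, the conductor-like one or SMD, moves the barrier by no more than 0.5 kcal/mol for either solvent. The charges are IAO charges. The named atoms as drawn are the hydrogen H4, the two ester oxygens O2 and O7, the carbonyl carbon C5, the trifluoromethyl-bearing carbon C4 and the methylene carbon C6, and the bonds that change at them are H4-O2, H4-C4, C6-O7, C4-C6, O7-C5 and C5-O2. The named atoms bear 0.32 e more charge, whatever its sign, at the transition state than at the reactant end of the path. Take 100 steps computed alike whose named atoms bear over 0.10 e more charge, signs aside, at the transition state: acetonitrile in the conductor-like model lowers the barrier in 64 of them, leaves it about the same in 21 and raises it in 15; this step is among the 21 with about the same barrier; in SMD acetonitrile leaves this step's barrier about the same.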